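What did the forecaster have to go on? It saw the two drawn molecules, the product, and the bonds that change. It saw no energy, no length and no bond order. The reaction is `FC(F)(F)/[CH:2]=[CH:7]/[CH:5]=[CH2:8].O=C[C:3](Br)=[CH2:1]>>O=C[C@@:3]1(Br)[CH2:8][CH:5]=[CH:7][C@@H:2](C(F)(F)F)[CH2:1]1`, and partner A is `[CH2:8]=[CH:5]/[CH:7]=[CH:2]/C(F)(F)F`, which bears C2, C5, C7 and C8, and partner B is `[CH2:1]=[C:3](Br)C=O`, which bears C1 and C3. Read off the drawing, C2 bears the trifluoromethyl group and C8 is a methylene end. C3 bears the bromine and the aldehyde group, and C1 is again a methylene end. Two bonds form, C8-C3 and C2-C1, and a six-membered carbon ring results in the product.

From these structures the forecaster reasoned that the aldehyde group polarizes its alkene. It expected the methylene end C1 to bond more tightly than C3. The bond at C3 should therefore be the longer one of the pair, the forecaster argued, because that carbon carries both the bromine and the aldehyde group. The forecaster thought that the trifluoromethyl group weakens its diene as a giver of electrons, so that the barrier should exceed that of a plain hydrocarbon diene. It reasoned that the endo and s-cis arrangement would keep the barrier from becoming prohibitive. The transition state was expected to be early.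

What has to be known before anything else? The geometry at the saddle point, where the reacting atoms form a ring of six atoms in the endo shape, with the aldehyde carbonyl group s-cis to the reacting double bond beside it. The optimised structure has C8-C3 measuring 2.57 Å at the transition state. On that distance, the forecast of 2.58 Å for C8-C3 came out 0.01 Å too long, which counts as a hit. What of the other contact? There the calculation finds C2-C1 measuring 2.06 Å. The forecast of 2.18 Å for C2-C1 came out 0.12 Å too long, which counts as a hit. Is this point a true saddle, and which contact carries its motion? It has a single imaginary frequency of 445i cm-1, and C2-C1 makes up 72% of the stretching of the two forming bonds in the imaginary mode.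

Lengths alone do not say how much bonding exists. A word on the measure is needed: the charges are IAO charges and the bond orders are of Wiberg's kind, in the IAO basis, at B3LYP-D3(BJ)/def2-SVP. By that measure C8-C3 has made 22% of its change in bond order at the transition state, and C2-C1 has made 46% of its change in bond order. And for the pair, the two forming bonds have made 34% of their change in bond order on average. Where along the path does the saddle point then lie? The blind forecast that the transition state would be early holds: the saddle point is early.

Does charge pass between the molecules? At this point partner A has given up 0.12 e of charge at the transition state. Which pair of frontier orbitals lies closer? On this, the gap from the HOMO of partner B to the LUMO of partner A at B3LYP-D3(BJ)/def2-SVP, 5.7 eV, is larger than the gap from the HOMO of partner A to the LUMO of partner B at B3LYP-D3(BJ)/def2-SVP, 4.8 eV.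

How high is the climb? A convention has to be fixed beforehand: what follows is electronic energy at ωB97M-V/def2-TZVP on geometries from B3LYP-D3(BJ)/def2-SVP in the gas phase wherever nothing else is named, with each barrier counted from the separated molecules. What does it cost to bend each molecule into shape? Here the electronic distortion energy of partner B at B3LYP-D3(BJ)/def2-SVP in the gas phase, 9.7 kcal/mol, is smaller than that of partner A, 18.3 kcal/mol. Against these costs stands an electronic interaction energy of -19.2 kcal/mol between the two distorted partners at the transition state at B3LYP-D3(BJ)/def2-SVP in the gas phase. At the level of the geometry itself there is a barrier in electronic energy above the separated molecules at B3LYP-D3(BJ)/def2-SVP in the gas phase that comes to 8.7 kcal/mol. What lies on the far side? The product side gives a reaction energy in electronic energy between the separate, relaxed molecules of the two sides at ωB97M-V/def2-TZVP//B3LYP-D3(BJ)/def2-SVP in the gas phase that comes to -50.2 kcal/mol. The energy that remains to be asked for is the climb itself, and the computed answer is a barrier in electronic energy above the separated molecules at ωB97M-V/def2-TZVP//B3LYP-D3(BJ)/def2-SVP in the gas phase that comes to 16.6 kcal/mol. As for the height, the blind forecast of 22.0 kcal/mol for the barrier in electronic energy above the separated molecules at ωB97M-V/def2-TZVP//B3LYP-D3(BJ)/def2-SVP in the gas phase came out 5.4 kcal/mol too high.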